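I start with what the forecaster could see. It had the two drawn molecules, the product, the bonds that change, the level and the medium. It had no number from the calculation. I put myself in the same seat and read the drawing.

Partner A is `N#C[C:8]#[N+:3][O-:9]`, which bears N3, C8 and O9, and partner B is `COC(=O)[C:4]1=[CH:2]CCC1=O`, which bears C2 and C4. Partner A is linear as drawn, with a cyano group on C8 and a formal negative charge on O9. Partner B is a five-membered ring ketone. Its ring double bond is C2-C4, and C4 carries the methyl ester group and sits next to the ketone carbon. In the product C8-C2 forms and O9-C4 forms. That closes a new five-membered ring fused to the old one. C4 ends up with four non-hydrogen neighbours.

Now the forecast. The forecaster reasoned that C2 is the electrophilic end of the alkene and, mistakenly, that C8 is the nucleophilic end of its partner; in a nitrile oxide that end is the oxygen, O9. It expected C8-C2 to be the more developed of the two new bonds at the saddle point. It expected O9-C4 to be the longer contact, since C4 should be the harder end to reach between ester and ketone. On the energy, the forecaster argued that both partners are drained of electrons, so the orbital matching should be weaker than with a plain alkene. The forecaster thought that this kind of addition is still intrinsically easy. Long forming bonds and only partly disturbed pi systems would, it reasoned, put the saddle point near the reactant side.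

I turn to the optimised geometry. I take the carbon-carbon contact as my opening question, and the saddle point has C8-C2 measuring 2.11 Å at the transition state. On that distance, the forecast of 2.18 Å for C8-C2 is 0.07 Å longer than the calculated value and counts as a hit. The product end of the path gives the reference, with C8-C2 measuring 1.51 Å at the product end of the path.

Next the carbon-oxygen contact. Here the structure shows O9-C4 measuring 2.42 Å at the transition state. The forecast of 2.55 Å for O9-C4 is 0.13 Å longer than the calculated value and counts as a hit.

How far have the bonds come? I need a convention for that: charges are IAO charges and bond orders are Wiberg bond orders in the IAO basis, at B3LYP-D3(BJ)/def2-SVP. With it, the bond order of C8-C2 at the transition state, 0.33, is larger than that of O9-C4, 0.17. In terms of progress, C8-C2 has covered 34% of the way to its product bond order at the transition state, and O9-C4 has covered 19% of the way to its product bond order. I also check the old pi bonds, and I find a bond order of 1.96 for C8-N3 and a bond order of 1.49 for C2-C4. As an overall measure, on average the two forming bonds stand at 27% of their change in bond order. Where the saddle point lies on the path is now the question, and the blind forecast that the transition state would be early holds: this is an early transition state.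

The motion over the top comes next. The vibrational analysis has a single imaginary frequency of 419i cm-1. Within that mode, of the stretching of the two forming bonds in the imaginary mode, C8-C2 makes up 76%.

What remains is the energy. I fix the convention before any value: energies are given in enthalpy at ωB97M-V/def2-TZVP//B3LYP-D3(BJ)/def2-SVP in the gas phase, unless something else is named, and a barrier is counted from the complex of the two partners. I ask what each partner pays to reach its shape at the top. The answer is that the electronic distortion energy of partner A at B3LYP-D3(BJ)/def2-SVP in the gas phase, 19.4 kcal/mol, is larger than that of partner B, 5.6 kcal/mol. The bookkeeping closes, as the 19.4 kcal/mol of electronic energy to distort partner A, the 5.6 kcal/mol of electronic energy to distort partner B and the electronic interaction energy of -16.0 kcal/mol between them add up to the barrier of 9.0 kcal/mol in electronic energy above the separated molecules at B3LYP-D3(BJ)/def2-SVP in the gas phase. On the far side of the path lies a -38.3 kcal/mol reaction energy in enthalpy between the minima at the two ends of the path at ωB97M-V/def2-TZVP//B3LYP-D3(BJ)/def2-SVP in the gas phase. Then the climb itself, which comes out as a barrier of 17.4 kcal/mol in enthalpy above the complex of the two partners at ωB97M-V/def2-TZVP//B3LYP-D3(BJ)/def2-SVP in the gas phase. For the height of that climb, the blind forecast of 13.5 kcal/mol for the barrier in enthalpy above the complex of the two partners at ωB97M-V/def2-TZVP//B3LYP-D3(BJ)/def2-SVP in the gas phase lies 3.9 kcal/mol under the calculated value.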